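I look at what is drawn. The diene is `C1CC1/[CH:2]=[CH:1]/[CH:9]=[CH2:3]`. Its terminal carbon C2 carries a cyclopropyl group. Its other terminal carbon, C3, is a methylene end. C1 and C9 are the two inner carbons. The partner is the aldehyde `CC(=O)OC[CH:6]=[O:8]`. Its carbonyl carbon C6 carries an acetoxymethyl group, and O8 is the carbonyl oxygen.

Two bonds form, one to C6 and one to O8. The diene ends can pair with them in two ways. In the ortho pairing, C2-C6 forms and C3-O8 forms. I write the exo ortho path as `C1CC1/[CH:2]=[CH:1]/[CH:9]=[CH2:3].CC(=O)OC[CH:6]=[O:8]>>CC(=O)OC[C@@H:6]1[C@@H:2](C2CC2)[CH:1]=[CH:9][CH2:3][O:8]1`. In the meta pairing, C3-C6 forms and C2-O8 forms. I write the endo meta path as `C1CC1/[CH:2]=[CH:1]/[CH:9]=[CH2:3].CC(=O)OC[CH:6]=[O:8]>>CC(=O)OC[C@H:6]1[CH2:3][CH:9]=[CH:1][C@@H:2](C2CC2)[O:8]1`. On every path C1-C9 rises to a double bond, and C1-C2, C3-C9 and C6-O8 drop to single bonds. Each product holds a six-membered ring with O8 in it. Each pairing comes in an endo and an exo form, named by the acetoxymethyl group. I have four paths: exo ortho, endo meta, endo ortho and exo meta.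

What would the structures alone lead one to expect? The forecaster reasoned that the cyclopropyl group would act as a donor and enlarge the orbital coefficient on C3. It thought that the aldehyde would have its largest accepting coefficient on C6. The forecaster reasoned that C3 and C6 should join, with O8 going to C2 in the meta pairing. The forecaster argued that the ortho pairing would join two substituted carbons and would be mismatched in its orbitals. The forecaster judged that both ortho paths should have clearly higher barriers. The forecaster expected that the ester oxygens would interact favourably with the diene on the endo meta path. The forecaster thought that the endo form should be the worse one in the ortho pair. The forecaster expected that the barriers would rise in the order endo meta, exo meta, exo ortho, endo ortho.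

The setting, unless another is named: electronic energy, ωB97M-V/def2-TZVP//B3LYP-D3(BJ)/def2-SVP, the gas phase, with a barrier measured from the separated molecules. Now the ranking of the four barriers: the blind forecast that the barriers would rise in the order the endo meta path, the exo meta path, the exo ortho path and the endo ortho path does not hold: in rising order of the barrier in electronic energy above the separated molecules at ωB97M-V/def2-TZVP//B3LYP-D3(BJ)/def2-SVP in the gas phase: the endo meta path, 19.3 kcal/mol; the exo meta path, 21.1 kcal/mol; the endo ortho path, 23.9 kcal/mol; the exo ortho path, 28.5 kcal/mol.

I go inside each transition state. At each one the reacting atoms form a ring of six atoms. Bond orders are Wiberg bond orders in the IAO basis, at B3LYP-D3(BJ)/def2-SVP.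

I take the exo ortho path. C2-C6 has covered 43% of the way to its product bond order at the transition state of the exo ortho path, and C3-O8 has covered 41% of the way to its product bond order. The transition state of the exo ortho path is central.

Then the endo meta path. C3-C6 has covered 53% of the way to its product bond order at the transition state of the endo meta path, and C2-O8 has covered 27% of the way to its product bond order. C3-C6 is further along than C2-O8 at the transition state of the endo meta path. The transition state of the endo meta path is early.

Then the endo ortho path. C2-C6 has covered 46% of the way to its product bond order at the transition state of the endo ortho path, and C3-O8 has covered 41% of the way to its product bond order. The transition state of the endo ortho path is central.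

Then the exo meta path. C3-C6 has covered 55% of the way to its product bond order at the transition state of the exo meta path, and C2-O8 has covered 28% of the way to its product bond order. At the transition state of the exo meta path, C3-C6 is further along than C2-O8. The transition state of the exo meta path is central.

Now I put the meta pair side by side. The endo meta path is favoured over the exo meta path, of the paths computed. In the calculation, the barrier in electronic energy above the separated molecules at ωB97M-V/def2-TZVP//B3LYP-D3(BJ)/def2-SVP in the gas phase of the endo meta path lies 1.8 kcal/mol below that of the exo meta path. Beside the endo ortho path, the barrier in electronic energy above the separated molecules at ωB97M-V/def2-TZVP//B3LYP-D3(BJ)/def2-SVP in the gas phase of the endo meta path lies 4.6 kcal/mol below that of the endo ortho path. Beside the exo ortho path, the barrier in electronic energy above the separated molecules at ωB97M-V/def2-TZVP//B3LYP-D3(BJ)/def2-SVP in the gas phase of the endo meta path lies 9.2 kcal/mol below that of the exo ortho path.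

How evenly do the two forming bonds advance at each transition state? In rising order of the synchronicity at the transition state: the exo meta path, 0.67, and the endo meta path, 0.68, about the same; the endo ortho path, 0.94, and the exo ortho path, 0.98, about the same.

I move on to the products. In rising order of the reaction energy in electronic energy between the separate, relaxed molecules of the two sides at ωB97M-V/def2-TZVP//B3LYP-D3(BJ)/def2-SVP in the gas phase: the endo meta path, -28.8 kcal/mol, and the exo meta path, -28.7 kcal/mol, about the same; the exo ortho path, -25.9 kcal/mol, and the endo ortho path, -25.5 kcal/mol, about the same.

Does the reaction energy go along with the barrier here?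

Among the four paths, in every pair that differs in both, the lower barrier in electronic energy above the separated molecules at ωB97M-V/def2-TZVP//B3LYP-D3(BJ)/def2-SVP in the gas phase goes with the lower reaction energy between the separate, relaxed molecules of the two sides; in two further pairs the barrier differs though the reaction energy does not.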